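`COC(OC)/[C:5](=[N:1]\C)[C:8](C)=[N+:7]=[N-:9]`

C5 carries the dimethoxymethyl group and stands in a double bond to N1, and N1 carries a methyl group. C5 is also bonded to C8, which carries a second methyl group and the diazo unit, with N7 in the middle and N9 at its end. The formal charges sit on that unit, plus on N7 and minus on N9. The step as drawn is `COC(OC)/[C:5](=[N:1]\C)[C:8](C)=[N+:7]=[N-:9]>>COC(OC)[c:5]1[n:1](C)[n:9][n:7][c:8]1C`.

As drawn, from left to right, this step is a ring closure of an alpha-diazoimine to a 1,2,3-triazole.

Which bonds change on the drawing? N1-N9 forms, C5-C8 rises to a double bond, and N1-C5 and N7-C8 each drop to a single bond. The product `COC(OC)c1c(C)nnn1C` holds a five-membered ring.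

What might such a closure cost, and what might it release? The forecaster reasoned that a rotation about C5-C8 would bring N9 within bonding distance of N1. It expected the barrier to come mainly from reorganizing the geometry and giving up the linear diazo arrangement. The forecaster expected a downhill step, since a high-energy diazo compound with separated charges would give way to a triazole ring.

How high is the climb?

What follows is electronic energy at ωB97M-V/def2-TZVP on geometries from B3LYP-D3(BJ)/def2-SVP in the gas phase wherever nothing else is named, with each barrier counted from the reactant at its lowest located minimum. The calculation places the saddle point at a barrier of 8.3 kcal/mol in electronic energy above the reactant at its lowest located minimum at ωB97M-V/def2-TZVP//B3LYP-D3(BJ)/def2-SVP in the gas phase. The blind forecast of 20.0 kcal/mol for the barrier in electronic energy above the reactant at its lowest located minimum at ωB97M-V/def2-TZVP//B3LYP-D3(BJ)/def2-SVP in the gas phase was 11.7 kcal/mol too high.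

From where is that climb counted? The path has a starting point of its own, which gives a barrier of 6.3 kcal/mol in electronic energy above the minimum at the reactant end of the path at ωB97M-V/def2-TZVP//B3LYP-D3(BJ)/def2-SVP in the gas phase.

What do other levels make of the same structures? Keeping the structures of the saddle point and of the minima on both sides as B3LYP-D3(BJ)/def2-SVP gave them, the barrier in electronic energy above the reactant at its lowest located minimum in the gas phase is 6.5 kcal/mol at B3LYP-D3(BJ)/def2-SVP, 6.7 kcal/mol at B3LYP-D3(BJ)/6-31G(d), 8.3 kcal/mol at B3LYP-D3(BJ)/def2-TZVP, 9.4 kcal/mol at M06-2X/6-311+G(d,p) and 8.3 kcal/mol at ωB97M-V/def2-TZVP.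

How far does each one shift the climb from the level of the geometries? For the first comparison, going from B3LYP-D3(BJ)/def2-SVP to B3LYP-D3(BJ)/6-31G(d)//B3LYP-D3(BJ)/def2-SVP, in electronic energy in the gas phase, moves the barrier, counted from the reactant at its lowest located minimum, by 0.2 kcal/mol, which counts as about the same. Next, going from B3LYP-D3(BJ)/def2-SVP to B3LYP-D3(BJ)/def2-TZVP//B3LYP-D3(BJ)/def2-SVP, in electronic energy in the gas phase, raises the barrier, counted from the reactant at its lowest located minimum, by 1.8 kcal/mol. Finally, going from B3LYP-D3(BJ)/def2-SVP to M06-2X/6-311+G(d,p)//B3LYP-D3(BJ)/def2-SVP, in electronic energy in the gas phase, raises the barrier, counted from the reactant at its lowest located minimum, by 2.9 kcal/mol.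

Where does the step lead? The path ends with a reaction energy of -35.0 kcal/mol in electronic energy between the minima at the two ends of the path at ωB97M-V/def2-TZVP//B3LYP-D3(BJ)/def2-SVP in the gas phase. The same two ends come to a reaction energy of -30.9 kcal/mol in electronic energy between the minima at the two ends of the path at B3LYP-D3(BJ)/def2-SVP in the gas phase. The relaxed molecules give a reaction energy of -33.0 kcal/mol in electronic energy between the separate, relaxed molecules of the two sides at ωB97M-V/def2-TZVP//B3LYP-D3(BJ)/def2-SVP in the gas phase. The blind forecast of -42.0 kcal/mol for the reaction energy in electronic energy between the separate, relaxed molecules of the two sides at ωB97M-V/def2-TZVP//B3LYP-D3(BJ)/def2-SVP in the gas phase was 9.0 kcal/mol too low.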